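`CN1[CH2:1][C:4]([Si](C)(C)C)=[C:3](C)[CH2:9]1>>Cn1[cH:1][c:4]([Si](C)(C)C)[c:3](C)[cH:9]1.[H][H]`

`CC(C)[C:4]1=[C:3](C)[CH2:9]N(C)[CH2:1]1>>CC(C)[c:4]1[c:3](C)[cH:9]n(C)[cH:1]1.[H][H]`

Read from left to right, both reactions drawn here are of one class: each is a loss of dihydrogen from a five-membered ring (a 1,4-elimination across the ring).

The trimethylsilyl member and the isopropyl member differ at one place: the group on C4, which is trimethylsilyl in the one and isopropyl in the other. Everything else in the two reactants is the same. Each reactant is a five-membered ring of four carbons and one nitrogen, and the nitrogen carries a methyl group. Going round the ring from the nitrogen, C1 is a methylene carbon, C4 and C3 share the ring's double bond, and C9 is a second methylene carbon bonded to the nitrogen. C3 carries a methyl group in both members. The reaction is the same in both. One hydrogen comes off each methylene: H1-C1 breaks, C9-H9 breaks, and H1-H9 forms, so H1 and H9 leave as dihydrogen. In the ring, C1-C4 rises to a double bond, C3-C9 rises to a double bond, and C4-C3 drops to a single bond. The changed group sits directly on C4, an atom next to C1, which carries H1; C4 holds no hydrogen that leaves, and the group stays on it throughout. Each member's products are dihydrogen and a pyrrole that keeps the methyl on the nitrogen, the methyl on C3 and the changed group on C4.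

The numbers compared are electronic energies at B3LYP-D3(BJ)/def2-SVP; no structure is optimised anew in the solvent model: the geometries are the gas-phase ones; both members' barriers are counted from the reactant at its lowest located minimum; gaps of 1.0 kcal/mol or less are left uncalled.

In the gas phase, the trimethylsilyl member has a barrier of 44.8 kcal/mol and the isopropyl member one of 46.3 kcal/mol: the trimethylsilyl member has the lower one, by 1.5 kcal/mol.

For the trimethylsilyl member the barrier in a conductor-like polarizable continuum model of acetonitrile is 43.6 kcal/mol, for the isopropyl member it is 45.1 kcal/mol; the gap is 1.5 kcal/mol, and the lower barrier is the trimethylsilyl member's.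

From the gas phase to the conductor-like model of acetonitrile the trimethylsilyl member's barrier moves by -1.2 kcal/mol and the isopropyl member's by -1.2 kcal/mol: taken as the isopropyl member's barrier less the trimethylsilyl member's, the gap is +1.5 kcal/mol before the change and after, no move to the tenth.

For the 213 pairs counted in this class, which 178 reactions make up, a barrier's move has a median size of 0.6 kcal/mol, a gap's move one of 0.1 kcal/mol, and eight of ten gaps move by no more than 0.2 kcal/mol; the order that is called in the gas phase, in 60 pairs, stands in the conductor-like model of acetonitrile in 53, is turned round in none and is too close to call in 7; the count holds this pair too.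

With a further pair of the class in view, the gap in the conductor-like model of acetonitrile is estimated as the gap in the gas phase, plus or minus 0.2 kcal/mol in eight cases of ten; a single barrier is another matter: its median move, 0.6 kcal/mol, is at least twice the gap's, 0.1 kcal/mol; what is counted is how the change of medium carries through a pair, not the error of the continuum model.

This pair's gap moves by 0.0 kcal/mol, within the 0.2 kcal/mol that eight of ten keep; the trimethylsilyl member has the lower barrier in the gas phase and in the conductor-like model of acetonitrile alike: the order holds.

How often such an estimate holds was counted on some computed cases of the class; for further cases it may hold less often.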